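Take the step as drawn: `C[C@:1]1(C(F)F)[CH2:5][O:2][C:3]1=O>>C[C:1](C(F)F)=[CH2:5].O=[C:3]=[O:2]`. What sits on the reacting atoms? On C1 you find a methyl group and a difluoromethyl group, C5 is a methylene carbon, and C3 is a carbonyl carbon. As drawn, from left to right, this step is a loss of carbon dioxide from a beta-lactone ([2+2] cycloreversion to an alkene). What is the molecule on the left? It holds one four-membered ring, a cyclic ester. You walk that ring from C1 through C5 and O2 to C3, and C3 is bonded back to C1. And on the right? You have two separate molecules: the alkene `[CH2:5]=[C:1](C)C(F)F`, which holds C1 and C5, and carbon dioxide `O=[C:3]=[O:2]`, which holds C3 and O2 along with the carbonyl oxygen. Which bonds are gone? C1-C3 breaks, and C5-O2 breaks. What is new on the product side? C1-C5 rises to a double bond, and O2-C3 rises to a double bond. The stereo mark on C1 stands on the left alone.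

The energies are electronic, in the gas phase; by reaction energy is meant the difference between the separate, relaxed molecules of the two sides; one set of geometries, optimised at B3LYP-D3(BJ)/def2-SVP, serves both levels. This step's reaction energy is -12.6 kcal/mol at M06-2X/def2-TZVP and -11.6 kcal/mol at ωB97M-V/def2-TZVP: a shift of +1.0 kcal/mol. In this class, with 172 steps counted, the shift has a median of +1.9 kcal/mol, eight of ten from +1.2 kcal/mol to +2.3 kcal/mol; among those counted, this step lies under that span. For a further step in this class, its reaction energy at M06-2X/def2-TZVP plus 1.9 kcal/mol stands for the one at ωB97M-V/def2-TZVP; 0.7 kcal/mol is the margin (how far that span reaches from its median); what the margin covers is the shift's spread among the counted steps, not the error of either level. Worked on this step, -12.6 kcal/mol plus 1.9 kcal/mol makes -10.7 kcal/mol, against -11.6 kcal/mol at ωB97M-V/def2-TZVP; the two values lie 0.9 kcal/mol apart, outside the margin.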